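What the forecaster could see was the drawn reaction, `C[N:4](O)[CH2:2][C:7](C)(C)[C:9](=O)O>>C[C:7](C)=[CH2:2].C[N:4](O)[C:9](=O)O`, the bonds that change, and the way the calculation was to be done. What it could not see was any number from that calculation. The reactant `C[N:4](O)[CH2:2][C:7](C)(C)[C:9](=O)O` carries a nitrogen, N4, that bears a methyl group and a hydroxyl group and is bonded to the methylene carbon C2. C2 is bonded to C7, which has two methyl groups and the carboxyl carbon C9. In the products `[CH2:2]=[C:7](C)C` and `C[N:4](O)[C:9](=O)O` the nitrogen sits on the carboxyl carbon. N4-C9 forms, C7-C9 breaks, C2-N4 breaks, and C7-C2 rises to a double bond. At the transition state the four reacting atoms make a ring of four atoms.

The forecaster reasoned that the lone pair on N4 could reach toward C9, and that the carbonyl group would take up the incoming nitrogen. It thought that the two methyl groups on C7 would steady positive character growing there as C7-C9 stretches. Against these helps, the forecaster judged that a four-centre arrangement would be awkward in orbital terms, and it expected the climb to be costly for that reason. For the geometry it expected C2-N4 to be clearly stretched. The forecaster argued that C7-C9 should be stretched further than C2-N4, because the growing alkene and the tertiary carbon would gain as it lengthens. On the look of the transition state, the forecaster concluded that it would be central, since the breaking was pictured as well along while the new bond was pictured as still unmade.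

The RGD1 data set reports no path followed from this saddle point at a DFT level; it assigned the saddle point to this reaction with a trained classifier. The saddle point and the energies are the set's: electronic energies at B3LYP-D3/TZVP in the gas phase, each side as the set optimised it, each molecule on its own. Ours, at B3LYP-D3(BJ)/def2-SVP on the set's geometries, are the bond orders (Wiberg, IAO basis) and the IAO charges.

I look at the two breaking bonds at the saddle point to begin with. The optimised structure has C2-N4 at 2.05 Å at the transition state. On this carbon-nitrogen distance: the forecast of 2.05 Å for C2-N4 came out exactly right, which counts as a hit. The carbon-carbon bond to the carboxyl group comes next, and the geometry shows C7-C9 at 1.98 Å. The forecast of 2.20 Å for C7-C9 came out 0.22 Å too long. The guess that C7-C9 would be stretched further than C2-N4 does not hold. The bond orders of these two can be set side by side: the bond order of C7-C9 at the transition state, 0.43, and that of C2-N4, 0.38, are about the same. The new bond to nitrogen appears with N4-C9 at 1.55 Å at the transition state and a bond order of 0.81 for N4-C9. The bond that becomes the alkene has a bond order of 1.31 for C7-C2.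

The next question is how far each bond has come between the reactant picture and the product picture. For the new bond, N4-C9 has made 67% of its change in bond order at the transition state. The forecaster pictured this bond as still unmade, but it is further along than that. For the two that break, C2-N4 has made 62% of its change in bond order, and C7-C9 has made 54% of its change in bond order. Over the whole set, on average the three forming and breaking bonds stand at 61% of their change in bond order. Where the saddle point stands between the two sides: the blind forecast that the transition state would be central does not hold: the transition state is late.

Now the energies. The balance between the two sides is a reaction energy of 14.4 kcal/mol. For the back reaction, isobutene and the carbamic acid meet a reverse barrier above the separate products that comes to 48.8 kcal/mol. In the forward direction the calculation finds a barrier above the reactant that comes to 63.2 kcal/mol. As for that height, the blind forecast of 48.0 kcal/mol for the barrier came out 15.2 kcal/mol too low.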